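`Cc1ccc[n:3]c1.C1CC1[CH2:4][Cl:8]`

The ring nitrogen N3 of the methylpyridine `Cc1ccc[n:3]c1` bears no substituent and has two ring carbons as neighbours. The methyl group stands on a ring carbon one position removed from N3, with a further ring carbon between them. The other partner, `[Cl:8][CH2:4]C1CC1`, contains a three-membered carbon ring. Its methylene carbon C4 carries Cl8 and is bonded directly to that ring. The step as drawn is `Cc1ccc[n:3]c1.C1CC1[CH2:4][Cl:8]>>Cc1ccc[n+:3]([CH2:4]C2CC2)c1.[Cl-:8]`. N3-C4 forms in this step and C4-Cl8 breaks. The right-hand side shows a formal positive charge on N3 beside a chloride ion, and C4 stays joined to its ring. The step drawn here, read from left to right, is a Menshutkin-type alkylation of an azine at nitrogen by an alkyl halide.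

From these structures one would expect N3 to attack C4 on the side opposite Cl8, in a single stage through one transition state with no intermediate. The forecaster expected the methyl group to make N3 slightly more nucleophilic and so to lower the barrier a little. The forecaster reasoned that the ring on C4 would stabilise the transition state somewhat. The forecaster argued that a polar medium would help but that separating charge from two neutral partners would still cost energy. The forecaster assumed that the two bonds would change together and that the transition state would be central.

Energies are given in electronic energy at B3LYP-D3(BJ)/ma-def2-SVP (with p functions on hydrogen) in a conductor-like polarizable continuum model of acetonitrile, unless something else is named, and a barrier is counted from the complex of the two partners; the geometries were optimised in that medium too. By bond order is meant the Wiberg bond order in the IAO basis, by charge the IAO charge.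

On the way up, the bonds to read are N3-C4 and C4-Cl8: 27% into the stretch of the path in which the bonds change, the electronic energy at B3LYP-D3(BJ)/ma-def2-SVP (with p functions on hydrogen) in a conductor-like polarizable continuum model of acetonitrile stands at 13.5 kcal/mol above the complex of the two partners; N3-C4 is 2.49 Å long (bond order 0.12), C4-Cl8 is 2.25 Å long (0.58).

Where does the transition state lie? The transition state lies at 39% of the stretch of the path in which the bonds change. The blind forecast that the transition state would be central does not hold: judged by how far the bond changes have come at the transition state, 39% on average (under 40% early, over 60% late), the transition state is early; the per cent of the stretch says where it lies on the way, which is another measure.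

How high is this saddle point? The calculation gives a barrier of 21.8 kcal/mol in electronic energy above the complex of the two partners at ωB97M-V/def2-TZVP//B3LYP-D3(BJ)/ma-def2-SVP (with p functions on hydrogen) in a conductor-like polarizable continuum model of acetonitrile. Beside it stands a barrier of 14.5 kcal/mol in electronic energy above the complex of the two partners at B3LYP-D3(BJ)/ma-def2-SVP (with p functions on hydrogen) in a conductor-like polarizable continuum model of acetonitrile. The blind forecast of 24.0 kcal/mol for the barrier in electronic energy above the complex of the two partners at B3LYP-D3(BJ)/ma-def2-SVP (with p functions on hydrogen) in a conductor-like polarizable continuum model of acetonitrile lies 9.5 kcal/mol over the calculated value.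

Do N3-C4 and C4-Cl8 change together or one after the other? The blind forecast that the two bonds would change together along the path has the numbers leaning against it: the bond orders on the way up put the breaking of C4-Cl8 ahead of the forming of N3-C4, though the lead is not large enough on every measure for a firm call.

Now the shape of the energy profile. The forecast that the path would run in one stage holds: the path has a single stage.

Toward the product side, the bonds to read are again N3-C4 and C4-Cl8: 100% into the stretch of the path in which the bonds change, the electronic energy at B3LYP-D3(BJ)/ma-def2-SVP (with p functions on hydrogen) in a conductor-like polarizable continuum model of acetonitrile stands at 9.7 kcal/mol below the complex of the two partners; N3-C4 is 1.63 Å long (bond order 0.85), C4-Cl8 is 3.09 Å long (0.02). At 100% of that stretch the path is not yet at its end: the energy there lies 13.3 kcal/mol above the minimum at the product end of the path. The whole path has a -23.0 kcal/mol reaction energy in electronic energy between the minima at the two ends of the path at B3LYP-D3(BJ)/ma-def2-SVP (with p functions on hydrogen) in a conductor-like polarizable continuum model of acetonitrile. On the same geometries the more reliable ωB97M-V/def2-TZVP gives this step a reaction energy of -15.7 kcal/mol.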